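`CCC[C:2]#[N+:8][S-:9].COC(=O)O[CH:4]=[CH2:3]`

C2-C3 and S9-C4 are the two bonds to be made in `CCC[C:2]#[N+:8][S-:9].COC(=O)O[CH:4]=[CH2:3]>>CCC[C:2]1=[N:8][S:9][C@@H:4](OC(=O)OC)[CH2:3]1`. As drawn, from left to right, this step is a 1,3-dipolar cycloaddition of a nitrile sulfide to an alkene.

What are the two molecules? One, `CCC[C:2]#[N+:8][S-:9]`, is a chain of three atoms, C2, N8 and S9, with a triple bond C2-N8, a formal positive charge on N8 and a formal negative charge on S9. A propyl group stands on C2. The other, `COC(=O)O[CH:4]=[CH2:3]`, carries the double bond C3-C4. C3 is a methylene end, and C4 bears one hydrogen and the oxygen of a methyl carbonate group.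

Which end meets which? C2 bonds to C3, the methylene end, and S9 bonds to C4, the carbon with the oxygen.

What becomes of the multiple bonds? C3-C4 drops to a single bond. The triple bond C2-N8 becomes a double bond, and the formal charges on N8 and S9 are gone. The drawing has no bond to break.

What does the product look like? In `CCC[C:2]1=[N:8][S:9][C@@H:4](OC(=O)OC)[CH2:3]1`, C2, N8, S9, C4 and C3 make up a five-membered ring, and C4 is drawn as a stereocentre.

A solvent model enters by single points alone, on the geometries optimised in the gas phase; every barrier here is an electronic energy at B3LYP-D3(BJ)/def2-SVP; a barrier is counted from the separated molecules. For this step a barrier of 4.2 kcal/mol in the gas phase stands beside one of 6.4 kcal/mol in a conductor-like polarizable continuum model of toluene, a shift of +2.2 kcal/mol with the change of medium. Across the 570 steps counted in this class, this change of medium moves the barrier by +1.4 kcal/mol in the median; +0.9 kcal/mol to +2.3 kcal/mol covers eight of ten steps; this step belongs to those counted and lies within that span. For a further step that belongs to this class, add 1.4 kcal/mol to its barrier in the gas phase to estimate the one in the conductor-like model of toluene; the margin on that is 0.9 kcal/mol, the farthest that the span runs from its median; the margin takes up the spread of the shift: how near a continuum model comes to a real solvent is another matter; more than half of the median shift is margin here (0.9 kcal/mol of 1.4 kcal/mol): the direction carries to a further step, the size much less so. On the present step 4.2 kcal/mol plus 1.4 kcal/mol comes out at 5.6 kcal/mol; in the conductor-like model of toluene the calculation finds 6.4 kcal/mol, and that leaves 0.8 kcal/mol, inside the margin; without the 1.4 kcal/mol of the rule the gap is 2.2 kcal/mol.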